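The bonds to be made and broken in `Cl[C:7]1=[CH:5][CH:3]=[CH:8]C1.N#C[C:2]#[C:9]C#N>>N#C[C:2]1=[C:9](C#N)[C@@H:8]2C[C@@:7]1(Cl)[CH:5]=[CH:3]2` are these: C7-C2 and C8-C9 are made, none is broken outright, and four others change their order.

The step drawn here, read from left to right, is a Diels-Alder reaction with an alkyne as the dienophile.

What are the two molecules? The diene, `Cl[C:7]1=[CH:5][CH:3]=[CH:8]C1`, is a five-membered carbon ring. Its double bonds lie between C7 and C5 and between C3 and C8, with the single bond C5-C3 joining them. The fifth ring atom is an unlabelled methylene carbon, which links C8 back to C7. The alkyne, `N#C[C:2]#[C:9]C#N`, has a triple bond between C2 and C9.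

What sits at the reacting atoms? C7 carries the chlorine atom, while C5, C3 and C8 each carry one hydrogen. The two diene ends are therefore unlike: chlorine on C7, hydrogen on C8. C2 and C9 each carry one cyano group, so the two alkyne carbons bear the same substituent.

Which atom meets which, and what happens to the bonds already there? C7 bonds to C2, and C8 bonds to C9. C5-C3 rises to a double bond. C7-C5 and C3-C8 each drop to a single bond, and C2-C9 drops to a double bond. At the saddle point the reacting atoms C7, C2, C9, C8, C3 and C5 form a ring of six atoms.

What is new in the product, `N#C[C:9]1=[C:2](C#N)[C@:7]2(Cl)[CH:5]=[CH:3][C@H:8]1C2`? It is bicyclic: C7 and C8 are bridgeheads, joined by three bridges, and the methylene carbon is the one-atom bridge. C7 now bears chlorine and four single bonds.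

On geometries from B3LYP-D3(BJ)/def2-SVP throughout: electronic energies in the gas phase, with barriers from the separated molecules. 7.2 kcal/mol at B3LYP-D3(BJ)/def2-SVP, 11.7 kcal/mol at ωB97M-V/def2-TZVP: this step's barrier moves by +4.5 kcal/mol between the two. The 78 steps of its class computed alike show +5.5 kcal/mol in the median for that change, eight of ten between +3.9 kcal/mol and +7.8 kcal/mol: this step lies inside that span. For a next step of this class computed alike: add the class's median to the barrier at B3LYP-D3(BJ)/def2-SVP and allow for 2.3 kcal/mol: in eight of ten or more of these steps the sum lay that near the barrier at ωB97M-V/def2-TZVP. For this step the sum is 12.7 kcal/mol and the barrier at ωB97M-V/def2-TZVP 11.7 kcal/mol: 1.0 kcal/mol apart, within the allowance; without the median added the miss is 4.5 kcal/mol; this step is itself among the 78 steps counted.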